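We have the drawing in front of us: `F[c:7]1nc[cH:4][n:5][n:3]1.CC(=O)c1ccc([C:6]#[CH:2])cc1>>CC(=O)c1ccc(-[c:6]2[cH:4]cn[c:7](F)[cH:2]2)cc1.[N:5]#[N:3]`. Fluorine sits on C7, and C7 is bonded to N3 and to a ring nitrogen that carries no label. C4 carries one hydrogen and is bonded to N5, and N5 is bonded to N3. C7 and C4 stand opposite each other in the ring. Between them on one side lie N3 and N5; on the other side lie the unlabelled nitrogen and a ring carbon with its hydrogen. On the alkyne, C2 carries a hydrogen and C6 carries the aryl ring, which has an acetyl group para to the alkyne.

Two bonds form, C7-C2 and C4-C6, and two break, C7-N3 and N5-C4. N3 and N5 leave as dinitrogen. The ring left behind carries fluorine on C7 and the aryl group on C6. The step drawn here, read from left to right, is a Diels-Alder reaction of a triazine or pyridazine with an alkyne in which dinitrogen leaves in the same kinetic step. From the saddle point the path followed at this level leads down to the aromatic ring and dinitrogen and passes the bicyclic adduct's geometry without stopping at a minimum.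

Now we write our questions on the board. How high is the barrier of this step? From which starting point do we count it? How far does the number move when we hold the geometries and change the method? And where does the step end in energy?

We need a convention for all of this: energies are given in electronic energy at ωB97M-V/def2-TZVP//B3LYP-D3(BJ)/def2-SVP in the gas phase and a barrier is counted from the separated molecules, unless something else is named. For the saddle point, the calculation gives a barrier of 23.6 kcal/mol above the separated molecules, in electronic energy at ωB97M-V/def2-TZVP//B3LYP-D3(BJ)/def2-SVP in the gas phase.

Now take the other starting point, the minimum at the reactant end of the path. The same saddle point carries a barrier of 30.2 kcal/mol above the complex of the two partners, in electronic energy at ωB97M-V/def2-TZVP//B3LYP-D3(BJ)/def2-SVP in the gas phase. How far apart do the two zeros lie on the method that made the geometries? Counted from the complex of the two partners the barrier in electronic energy at B3LYP-D3(BJ)/def2-SVP in the gas phase is 8.7 kcal/mol higher than counted from the separated molecules. The depth of the complex is no sharp number here: in a double-zeta basis close partners borrow each other's basis functions, and that lowers both the complex and the transition state by a few kcal/mol against the separated molecules.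

We now return to the separated molecules as our zero, keep every geometry and swap the method. On the geometries optimised at B3LYP-D3(BJ)/def2-SVP, the saddle point's and those of the minima on both sides, the barrier in electronic energy above the separated molecules in the gas phase comes to 19.7 kcal/mol at B3LYP-D3(BJ)/def2-SVP, 20.6 kcal/mol at M06-2X/6-31G(d), 24.5 kcal/mol at M06-2X/def2-TZVP, 23.1 kcal/mol at ωB97X-D/def2-SVP and 23.6 kcal/mol at ωB97M-V/def2-TZVP. Each entry in that row can be held against the entry of the method that made the geometries. Along the row, set against B3LYP-D3(BJ)/def2-SVP, M06-2X/6-31G(d)//B3LYP-D3(BJ)/def2-SVP moves the barrier, counted from the separated molecules, by 0.9 kcal/mol: the two values count as about the same; both barriers are in electronic energy in the gas phase. Next, set against B3LYP-D3(BJ)/def2-SVP, M06-2X/def2-TZVP//B3LYP-D3(BJ)/def2-SVP raises the barrier, counted from the separated molecules, by 4.8 kcal/mol; both barriers are in electronic energy in the gas phase. For the remaining comparison, set against B3LYP-D3(BJ)/def2-SVP, ωB97X-D/def2-SVP//B3LYP-D3(BJ)/def2-SVP raises the barrier, counted from the separated molecules, by 3.4 kcal/mol; both barriers are in electronic energy in the gas phase.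

Where does the step lead? We end on a reaction energy that comes to -97.1 kcal/mol between the minima at the two ends of the path, in electronic energy at ωB97M-V/def2-TZVP//B3LYP-D3(BJ)/def2-SVP in the gas phase. We also note a reaction energy that comes to -93.1 kcal/mol between the minima at the two ends of the path, in electronic energy at B3LYP-D3(BJ)/def2-SVP in the gas phase.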